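Notes to self on the hydrogen shift in `[NH2:8][c:5]1c[nH][c:7](O)[cH:3]1`. Reading the drawing: a five-membered ring with one ring nitrogen that carries its own hydrogen. C7 bears the hydroxy group and sits next to that ring nitrogen. C5 bears the exocyclic amino group, whose nitrogen is N8. C3 is the ring carbon between C7 and C5, and it starts with one hydrogen.

With labels the step is `O[c:7]1[nH]c[c:5]([NH2:8])[cH:3]1>>O[C+:7]1NC=[C:5]([NH-:8])[CH2:3]1`. H8 leaves the amino nitrogen and ends up on C3: N8-H8 breaks and C3-H8 forms. In the product `[NH-:8][C:5]1=CN[C+:7](O)[CH2:3]1` C3 is a methylene carbon, N8 is drawn with a negative formal charge and C7 with a positive one, so the drawn product is charge-separated while the molecule as a whole stays neutral. H8 has to cross from N8 over C5 to C3, two atoms along.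

The saddle point and both minima were optimised at B3LYP-D3(BJ)/def2-SVP; every other level named below is a single point on those structures.

Questions to carry forward. How high is the barrier for this shift? What does each of the other levels give for it? What does the dispersion term do to it? How does the product minimum lie against the reactant minimum?

Convention before any number: energies are given in electronic energy at B3LYP-D3(BJ)/def2-SVP in the gas phase, unless something else is named, and a barrier is counted from the minimum at the reactant end of the path.

For the barrier, level by level, the barrier in electronic energy above the minimum at the reactant end of the path in the gas phase, always with the saddle point and the minima on both sides as optimised at B3LYP-D3(BJ)/def2-SVP, comes to 83.9 kcal/mol at B3LYP-D3(BJ)/def2-SVP, 84.1 kcal/mol at B3LYP/def2-SVP and 88.4 kcal/mol at M06-2X/def2-TZVP.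

Reaction energies next. The geometry's own level yields a reaction energy in electronic energy between the minima at the two ends of the path at B3LYP-D3(BJ)/def2-SVP in the gas phase that comes to 38.0 kcal/mol. Leaving out the dispersion term, the single points show a reaction energy in electronic energy between the minima at the two ends of the path at B3LYP/def2-SVP//B3LYP-D3(BJ)/def2-SVP in the gas phase that comes to 38.2 kcal/mol. The third level has a reaction energy in electronic energy between the minima at the two ends of the path at M06-2X/def2-TZVP//B3LYP-D3(BJ)/def2-SVP in the gas phase that comes to 41.9 kcal/mol.

Now the shifts against the geometry's own level, same order. For the dispersion term, at B3LYP-D3(BJ)/def2-SVP, in electronic energy, the D3(BJ) dispersion term moves the barrier, counted from the minimum at the reactant end of the path, by 0.1 kcal/mol, which counts as about the same. For the third level, going from B3LYP-D3(BJ)/def2-SVP to M06-2X/def2-TZVP//B3LYP-D3(BJ)/def2-SVP, in electronic energy in the gas phase, raises the barrier, counted from the minimum at the reactant end of the path, by 4.4 kcal/mol.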